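What could the forecaster see, and what could it not? It saw the drawn reaction, `[cH:2]1[c:1](c(OC)cc[c:8]1[C@@]1(c2cc(c(c(OC)c2)OC)OC)CC(=C(O1)c1ccccc1)C#N)O.[CH3:3]>>[CH3:3][C@H:2]1[C:8]([C@@]2(OC(=C(C2)C#N)c2ccccc2)c2cc(OC)c(c(OC)c2)OC)C=CC(=[C:1]1O)OC`, along with the list of bonds that change. It saw no number of the calculation. So what can be read off the drawing alone? In the reactant, C2 bears a hydrogen and stands between C1, which carries the hydroxyl group, and C8, which carries the quaternary carbon of the five-membered ring. One bond forms, C2-C3, between that ring carbon and the methyl radical. In the product, C2 carries the methyl group and its hydrogen, and C8 is drawn as the radical centre. C8-C2 and C2-C1 each drop to a single bond in the drawing. What happens here is an addition of a small carbon radical to a ring carbon of a six-membered aromatic ring.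

How high a barrier, then, and how long the forming bond? The forecaster reasoned that methyl is a nearly neutral radical. It expected the oxygen groups on the ring to help only a little. It expected a small penalty from the quaternary carbon near C2, since the radical could approach perpendicular to the ring. The forecaster argued that dispersion with the large substrate should lower a barrier counted from separated molecules. It concluded that the barrier should lie close to that of simple arenes. The forecaster expected the addition to release energy only in part, since the ring would give up its aromatic stabilisation. It reasoned that the transition state should therefore be early and that C2-C3 should stay long there.

Those are arguments; what has to be known now is what the calculation says. The energies and geometries were produced by a neural network potential named OrbMol v2. Counting starts at the isolated molecules, with gas-phase electronic energy.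

How do the two sides compare? The calculation sets them at a -16.1 kcal/mol reaction energy between the separated, relaxed molecules of the two sides. And how high is the climb between them? This step has a barrier that comes to 8.4 kcal/mol. The blind forecast of 8.0 kcal/mol for the barrier ended up 0.4 kcal/mol too low. The path began from a single starting conformer.

What about the two ring bonds at C2? The calculation gives C8-C2 measuring 1.40 Å at the reactant end and C2-C1 measuring 1.38 Å at the reactant end of the path. Next come C8-C2 measuring 1.42 Å at the transition state and C2-C1 measuring 1.41 Å at the transition state. Then stand C8-C2 measuring 1.51 Å at the path's product end and C2-C1 measuring 1.49 Å in the path's last minimum.

And the bond that forms, the one length the forecaster named? The optimised geometry shows C2-C3 at 1.55 Å at the product end. Beside it stands C2-C3 measuring 2.16 Å at the saddle point. The guess of 2.31 Å for C2-C3 proved 0.15 Å too long. The potential was trained to match ωB97M-V in def2-TZVPD. The energy of the separated reactants was raised by four tenths of a kcal/mol, to agree with DFT on similar steps.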